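Start with the groups in `C[S@:2](=[O:8])[S:9][CH2:4]c1ccc(Cl)cc1`. The sulfinyl sulfur S2 carries a methyl group and the oxygen O8, and it is tied to a second sulfur, S9. That sulfur sits on the benzylic carbon C4, which bears H4 and a para-chlorophenyl ring.

The step as drawn is `C[S@:2](=[O:8])[S:9][CH2:4]c1ccc(Cl)cc1>>C[S:2][OH:8].Clc1ccc([CH:4]=[S:9])cc1`. The step drawn here, read from left to right, is a syn elimination of a thiosulfinate over five centres, giving a thiocarbonyl compound and a sulfenic acid.

Reading the drawing, H4 moves from C4 to O8, so the H4-C4 bond breaks and the H4-O8 bond forms. The S9-S2 bond breaks as well. C4-S9 rises to a double bond, and S2-O8 drops to a single bond. The five atoms H4, C4, S9, S2 and O8 form the ring of the transition state.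

How hard should this be? The forecaster reasoned that the weak and long sulfur-sulfur bond should cost little to stretch. It expected the sulfinyl oxygen to be basic enough to accept the hydrogen. The forecaster thought C4 should be a good hydrogen donor, but it reasoned that this should not bring the barrier down by much. The forecaster argued that the new carbon-sulfur double bond would be weak and the sulfenic acid fragile, which would leave the reaction clearly uphill.

Now for the height of the climb. Unless something else is named, barriers are counted from the reactant at its lowest located minimum and given in electronic energy, in the gas phase, at ωB97M-V/def2-TZVP//B3LYP-D3(BJ)/def2-SVP. The calculation gives a 26.1 kcal/mol barrier above the reactant at its lowest located minimum, in electronic energy at ωB97M-V/def2-TZVP//B3LYP-D3(BJ)/def2-SVP in the gas phase. The blind forecast of 30.0 kcal/mol for the barrier in electronic energy above the reactant at its lowest located minimum at ωB97M-V/def2-TZVP//B3LYP-D3(BJ)/def2-SVP in the gas phase lies 3.9 kcal/mol over the calculated value.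

The count can also begin elsewhere. Starting from the end of the path itself, the step shows a 24.4 kcal/mol barrier above the minimum at the reactant end of the path, in electronic energy at ωB97M-V/def2-TZVP//B3LYP-D3(BJ)/def2-SVP in the gas phase.

Next, the geometries stay put and the level changes. Keeping the structures of the saddle point and of the minima on both sides as B3LYP-D3(BJ)/def2-SVP gave them, the barrier in electronic energy above the reactant at its lowest located minimum in the gas phase is 15.2 kcal/mol at B3LYP-D3(BJ)/def2-SVP, 20.0 kcal/mol at M06-2X/6-311+G(d,p), 24.1 kcal/mol at M06-2X/def2-TZVP, 15.1 kcal/mol at PBE0-D3(BJ)/def2-SVP and 26.1 kcal/mol at ωB97M-V/def2-TZVP. Take the level that built the geometries as the reference. Against it, going from B3LYP-D3(BJ)/def2-SVP to PBE0-D3(BJ)/def2-SVP//B3LYP-D3(BJ)/def2-SVP, in electronic energy in the gas phase, moves the barrier, counted from the reactant at its lowest located minimum, by 0.1 kcal/mol: the two values count as about the same. Then, going from B3LYP-D3(BJ)/def2-SVP to M06-2X/6-311+G(d,p)//B3LYP-D3(BJ)/def2-SVP, in electronic energy in the gas phase, raises the barrier, counted from the reactant at its lowest located minimum, by 4.8 kcal/mol. Finally, going from B3LYP-D3(BJ)/def2-SVP to M06-2X/def2-TZVP//B3LYP-D3(BJ)/def2-SVP, in electronic energy in the gas phase, raises the barrier, counted from the reactant at its lowest located minimum, by 8.9 kcal/mol.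

That leaves the far side of the saddle point. The step ends with a 13.7 kcal/mol reaction energy between the minima at the two ends of the path, in electronic energy at ωB97M-V/def2-TZVP//B3LYP-D3(BJ)/def2-SVP in the gas phase. The geometry level gives a 2.8 kcal/mol reaction energy between the minima at the two ends of the path, in electronic energy at B3LYP-D3(BJ)/def2-SVP in the gas phase. The whole reaction comes to a 19.0 kcal/mol reaction energy between the separate, relaxed molecules of the two sides, in electronic energy at ωB97M-V/def2-TZVP//B3LYP-D3(BJ)/def2-SVP in the gas phase. The blind forecast of 15.0 kcal/mol for the reaction energy in electronic energy between the separate, relaxed molecules of the two sides at ωB97M-V/def2-TZVP//B3LYP-D3(BJ)/def2-SVP in the gas phase lies 4.0 kcal/mol under the calculated value.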